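I start with the drawing. The dimethylcarbamoyl member runs as `Br/[CH:2]=[CH:8]/[CH:1]=[CH2:7].CN(C)C(=O)C[CH:9]=[O:6]>>CN(C)C(=O)C[C@H:9]1[C@@H:2](Br)[CH:8]=[CH:1][CH2:7][O:6]1`. The diene is `[CH2:7]=[CH:1]/[CH:8]=[CH:2]/Br` in both members, with bromine on C2 and a bare methylene end at C7. The aldehyde of the dimethylcarbamoyl member is `CN(C)C(=O)C[CH:9]=[O:6]`, and the other member brings `[O:6]=[CH:9]Cc1ccc(Br)cc1`. In each aldehyde C9 is the carbonyl carbon and O6 its oxygen. C9 carries a methylene, and that methylene carries the group that varies: dimethylcarbamoyl in one member, 4-bromophenyl in the other. The change stands not on a reacting atom but on a neighbour of one. It sits one carbon away from C9.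

Now the bonds. C2-C9 forms. C7-O6 forms. C9-O6 drops to a single bond. C2-C8 and C1-C7 drop to single bonds, and C8-C1 rises to a double bond. I count the ring: O6, C9, C2, C8, C1, C7. That is six atoms, the ring of `CN(C)C(=O)C[C@@H]1OCC=C[C@@H]1Br`.

What should the group do? The forecaster reasoned that the aldehyde would be the electrophile. It argued that the barrier would hang mostly on how electrophilic the carbonyl was. It expected the dimethylcarbamoyl group to pull electron density through the methylene and make C9 a better acceptor for C2. It judged that the 4-bromophenyl group would have only a small electronic pull on the carbonyl. It thought the polar group could also sit close to the developing charge on O6. The forecaster expected the dimethylcarbamoyl member to have the lower barrier, and it judged that the distance of the group from C9 would limit the gap.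

Now the energies. The level is ωB97M-V/def2-TZVP//B3LYP-D3(BJ)/def2-SVP in the gas phase, the energies are given in electronic energy and a barrier is counted from the separated molecules, unless something else is named. The blind forecast that the dimethylcarbamoyl member would have the lower barrier does not hold: the barrier in electronic energy above the separated molecules at ωB97M-V/def2-TZVP//B3LYP-D3(BJ)/def2-SVP in the gas phase for the 4-bromophenyl member, 22.6 kcal/mol, is lower than that for the dimethylcarbamoyl member, 25.1 kcal/mol. On the size of the gap, the blind forecast of 1.5 kcal/mol for the gap by which the dimethylcarbamoyl member would lie below the other, both barriers taken in electronic energy above the separated molecules at ωB97M-V/def2-TZVP//B3LYP-D3(BJ)/def2-SVP in the gas phase, came out 4.0 kcal/mol too large. In the calculation, the barrier in electronic energy above the separated molecules at ωB97M-V/def2-TZVP//B3LYP-D3(BJ)/def2-SVP in the gas phase of the 4-bromophenyl member lies 2.5 kcal/mol below that of the dimethylcarbamoyl member.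

Next I look at each transition state. Each is endo, and its reacting atoms form a ring of six atoms. The bond orders are of Wiberg's kind, in the IAO basis and the charges are IAO charges, at B3LYP-D3(BJ)/def2-SVP. The group stands on the methylene beside C9. The atoms to ask about are C9 and its partner C2, then O6 and C7. The two members are about the same in the mean share of their change in bond order that the two forming bonds have made, the charge on C2, the charge on C7, the charge on C9, the charge on O6 and the synchronicity, all at the transition state. On the position along the path, the transition state is central in both members.

Now the end of the step. The reaction energy in electronic energy between the separate, relaxed molecules of the two sides at ωB97M-V/def2-TZVP//B3LYP-D3(BJ)/def2-SVP in the gas phase for the dimethylcarbamoyl member, -31.7 kcal/mol, and that for the 4-bromophenyl member, -30.8 kcal/mol, are about the same.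

One more look at the two barriers. The barrier in electronic energy above the separated molecules at B3LYP-D3(BJ)/def2-SVP in the gas phase for the 4-bromophenyl member, 15.9 kcal/mol, is lower than that for the dimethylcarbamoyl member, 19.5 kcal/mol.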